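`N#CC[N:2]=[N+:5]=[N-:7].C/[CH:3]=[CH:9]\CO>>C[C@H:3]1[N:2](CC#N)[N:5]=[N:7][C@H:9]1CO`

`N#CC[N:2]=[N+:5]=[N-:7].CC/[CH:9]=[CH:3]\C>>CC[C@H:9]1[N:7]=[N:5][N:2](CC#N)[C@H:3]1C`

Read from left to right, both reactions drawn here are of one class: each is a 1,3-dipolar cycloaddition of an azide to an alkene.

The two structures differ in a single group on C9 of the alkene: a hydroxymethyl group in the hydroxymethyl member, an ethyl group in the ethyl member. Each group is joined to C9 through a methylene carbon, which bears a hydroxyl oxygen in the hydroxymethyl member and a methyl carbon in the ethyl member. The azide is the same in both reactions: cyanomethyl azide, with the cyanomethyl group on N2, the central N5 formally positive and the terminal N7 formally negative. The alkene carbons C3 and C9 are joined by a double bond, C3 carries a methyl group, and the two alkene substituents are drawn cis. In both members two bonds form, N2-C3 and N7-C9, and each links an end of the azide to one alkene carbon. C3-C9 drops to a single bond, and so does N2-N5. The changed group stands directly on C9, an atom that forms a new bond. Each product is a five-membered triazoline ring of N2, N5, N7, C9 and C3, with a double bond between N5 and N7.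

Both media use one set of geometries, optimised in the gas phase; for either member a barrier is the height above the separated molecules; a gap is called only where it is larger than 1.0 kcal/mol; electronic energy and the level B3LYP-D3(BJ)/def2-SVP apply to every barrier here. The hydroxymethyl member comes to a barrier of 9.2 kcal/mol in the gas phase, the ethyl member to one of 11.4 kcal/mol; the gap is 2.2 kcal/mol, and the lower barrier is the hydroxymethyl member's. In a conductor-like polarizable continuum model of toluene the calculation gives 10.2 kcal/mol for the hydroxymethyl member and 12.3 kcal/mol for the ethyl member; the hydroxymethyl member's is the lower by 2.1 kcal/mol. The hydroxymethyl member's barrier moves by +1.0 kcal/mol from the gas phase to the conductor-like model of toluene, the ethyl member's by +0.9 kcal/mol; taken as the ethyl member's barrier less the hydroxymethyl member's, the gap is +2.2 kcal/mol in the gas phase and +2.1 kcal/mol in the conductor-like model of toluene, a move of 0.1 kcal/mol. For the 490 pairs counted in this class, which 505 reactions make up, 0.8 kcal/mol is the median size of a barrier's move and 0.3 kcal/mol that of a gap's; eight of ten gaps move by 0.6 kcal/mol or less; 278 of the pairs have a gap that is called in the gas phase: in the conductor-like model of toluene the order is kept in 253 of these, turned round in none and too close to call in 25; the count takes in this pair too. When a further pair of the class is taken up, the gap in the conductor-like model of toluene is estimated as the gap in the gas phase, plus or minus 0.6 kcal/mol in eight cases of ten; the barriers themselves move at least twice as far: 0.8 kcal/mol in the median against 0.3 kcal/mol; none of these numbers says how accurate the continuum model is. With 0.1 kcal/mol, the move of this pair's gap lies within the allowance of 0.6 kcal/mol; the pair's order holds: the hydroxymethyl member has the lower barrier in the gas phase and in the conductor-like model of toluene.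

How often such an estimate holds was counted on some computed cases of the class; for further cases it may hold less often.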